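`COC(=O)[N-:8][N+:7](C)=[CH2:4].Cl[C:1]#[CH:5]`

Two bonds have to be made here: C4-C1 forms between the methylene carbon and the chlorine-bearing carbon of the alkyne, and N8-C5 forms between the negatively charged nitrogen and the alkyne carbon that carries the hydrogen. As drawn, nothing breaks outright. C4-N7 drops to a single bond, and C1-C5 drops to a double bond. The whole change reads `COC(=O)[N-:8][N+:7](C)=[CH2:4].Cl[C:1]#[CH:5]>>COC(=O)[N:8]1[N:7](C)[CH2:4][C:1](Cl)=[CH:5]1`.

The starting materials are `C=[N+](C)[N-]C(=O)OC` and `[CH:5]#[C:1]Cl`. In the labelled form `COC(=O)[N-:8][N+:7](C)=[CH2:4]`, N7 bears a methyl group and the formal positive charge, while N8 bears the formal negative charge and the methyl ester carbonyl. The three atoms C4, N7 and N8 join with the two alkyne carbons, so the product `COC(=O)[N:8]1[CH:5]=[C:1](Cl)[CH2:4][N:7]1C` holds a five-membered ring. Chlorine stays on C1, next to the ring methylene C4, and the remaining double bond lies next to N8.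

For anyone planning to use this ring closure, the questions are plain. How high is the climb from the two free molecules to the saddle point? How much energy is set free on the way to the ring? And how much does either number depend on the level chosen for the energy? All structures, the saddle point and the minima on both sides of it, were optimised at B3LYP-D3(BJ)/def2-SVP; every other level is an energy evaluation on those same structures.

A word on bookkeeping comes before any number: barriers are counted from the separated molecules; unless something else is named they are given in electronic energy, in the gas phase, at B3LYP-D3(BJ)/def2-SVP. At the geometry's own level the calculation finds a barrier of 5.2 kcal/mol in electronic energy above the separated molecules at B3LYP-D3(BJ)/def2-SVP in the gas phase. The ring closure comes with a reaction energy of -69.3 kcal/mol in electronic energy between the separate, relaxed molecules of the two sides at B3LYP-D3(BJ)/def2-SVP in the gas phase.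

Next comes the level that keeps the first part of the name. It yields a barrier of 11.4 kcal/mol in electronic energy above the separated molecules at B3LYP/6-31G(d)//B3LYP-D3(BJ)/def2-SVP in the gas phase, along with a reaction energy of -64.2 kcal/mol in electronic energy between the separate, relaxed molecules of the two sides at B3LYP/6-31G(d)//B3LYP-D3(BJ)/def2-SVP in the gas phase. As for the difference, in electronic energy in the gas phase, the change from B3LYP-D3(BJ)/def2-SVP to B3LYP/6-31G(d)//B3LYP-D3(BJ)/def2-SVP raises the barrier, counted from the separated molecules, by 6.1 kcal/mol.

Then the two remaining levels, which share the first part of their name. With the first of these the step has a barrier of 6.7 kcal/mol in electronic energy above the separated molecules at M06-2X/6-31G(d)//B3LYP-D3(BJ)/def2-SVP in the gas phase and a reaction energy of -72.5 kcal/mol in electronic energy between the separate, relaxed molecules of the two sides at M06-2X/6-31G(d)//B3LYP-D3(BJ)/def2-SVP in the gas phase. Set against the starting level, in electronic energy in the gas phase, the change from B3LYP-D3(BJ)/def2-SVP to M06-2X/6-31G(d)//B3LYP-D3(BJ)/def2-SVP raises the barrier, counted from the separated molecules, by 1.5 kcal/mol.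

The second of the pair returns a barrier of 10.4 kcal/mol in electronic energy above the separated molecules at M06-2X/def2-TZVP//B3LYP-D3(BJ)/def2-SVP in the gas phase. For the ring closure as a whole it has a reaction energy of -64.7 kcal/mol in electronic energy between the separate, relaxed molecules of the two sides at M06-2X/def2-TZVP//B3LYP-D3(BJ)/def2-SVP in the gas phase. Against the level of the geometry, in electronic energy in the gas phase, the change from B3LYP-D3(BJ)/def2-SVP to M06-2X/def2-TZVP//B3LYP-D3(BJ)/def2-SVP raises the barrier, counted from the separated molecules, by 5.2 kcal/mol.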